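Look at the two rings on the board, `C[c:5]1[n:3][n:7][n:4](N)[c:1]1N` and `C[c:5]1[cH:1][n:4](N)[n:7][n:3]1`. Each is a five-membered ring of three nitrogens and two carbons, with an amino group on N4 and a methyl group on C5. What is different? Only the group on C1: the amino member has an amino group there, the hydrogen member a hydrogen. And where does that group sit relative to the reacting atoms? Right on one of them: C1 is an atom whose bonds change.

Here is the step for the amino member: `C[c:5]1[n:3][n:7][n:4](N)[c:1]1N>>C[C:5](=[N+:3]=[N-:7])/[C:1](N)=[N:4]/N`. The hydrogen member has the same step on the same labels: `C[c:5]1[n:3][n:7][n:4](N)[cH:1]1>>C[C:5](=[N+:3]=[N-:7])/[CH:1]=[N:4]/N`. You can read the changes off the drawing. N4-N7 breaks, C1-C5 drops to a single bond, N4-C1 and C5-N3 rise to double bonds, and N7-N3 gains double-bond character. N3 and N7 end up as a diazo group on C5, and N4 as an imine nitrogen on C1.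

What would you expect from the structures alone? The forecaster reasoned that the amino group on C1 would lend the ring some extra stabilization in the reactant. The forecaster expected the same group to delocalize into the forming imine and to stabilize the transition state and the product much more than the reactant. It also expected the ring opening to relieve repulsion between lone pairs across N4-N7. A hydrogen on C1 should offer none of this. The forecaster concluded that the amino member would have the lower barrier, and it guessed a figure for the gap.

Energies are given in electronic energy at ωB97M-V/def2-TZVP//B3LYP-D3(BJ)/def2-SVP in the gas phase, unless something else is named, and a barrier is counted from the minimum at the reactant end of the path. The calculation speaks first to the direction of the effect: the blind forecast that the amino member would have the lower barrier holds: the barrier in electronic energy above the minimum at the reactant end of the path at ωB97M-V/def2-TZVP//B3LYP-D3(BJ)/def2-SVP in the gas phase for the hydrogen member, 38.9 kcal/mol, is higher than that for the amino member, 30.0 kcal/mol. The blind forecast of 3.0 kcal/mol for the gap by which the amino member would lie below the other, both barriers taken in electronic energy above the minimum at the reactant end of the path at ωB97M-V/def2-TZVP//B3LYP-D3(BJ)/def2-SVP in the gas phase, came out 5.9 kcal/mol too small. Read from the hydrogen member to the amino member, the barrier in electronic energy above the minimum at the reactant end of the path at ωB97M-V/def2-TZVP//B3LYP-D3(BJ)/def2-SVP in the gas phase of the amino member lies 8.9 kcal/mol below that of the hydrogen member.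

What do the two transition states look like? By bond order is meant the Wiberg bond order in the IAO basis, by charge the IAO charge, at B3LYP-D3(BJ)/def2-SVP. The group on C1 stands next to N4, and the bond to ask about now is N4-N7. The two members are about the same in the share of its change in bond order that N4-N7 has made and the charge on N7, all at the transition state. Where on the path do they sit? The transition state is late in both members. Where does each path end? In the calculation, the reaction energy in electronic energy between the minima at the two ends of the path at ωB97M-V/def2-TZVP//B3LYP-D3(BJ)/def2-SVP in the gas phase for the hydrogen member, 27.1 kcal/mol, is higher than that for the amino member, 19.4 kcal/mol.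

That leaves N4, bonded to both C1 and N7. The charge on N4 at the transition state of the hydrogen member, -0.16 e, is more positive than that at the transition state of the amino member, -0.30 e. Does the barrier go along with the charge on N4?

In this pair the lower barrier in electronic energy above the minimum at the reactant end of the path at ωB97M-V/def2-TZVP//B3LYP-D3(BJ)/def2-SVP in the gas phase goes with the more negative charge on N4 at the transition state.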